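Read the drawing before anything else: `C1CO[B:7]([CH2:6][CH:4]=[CH2:9])O1.FC(F)C[CH:5]=[O:3]>>FC(F)C[C@H:5]([CH2:9][CH:4]=[CH2:6])[O:3][B:7]1OCCO1`. B7 sits in a five-membered ring with two oxygens and carries the allyl chain through its methylene C6. C4 is the next carbon along that chain, and C9 is the methylene end of its double bond. On the other partner, C5 is the aldehyde carbon, with O3 as its carbonyl oxygen, one hydrogen, and a methylene that leads on to a carbon bearing two fluorines.

The step drawn here, read from left to right, is an allylboration of an aldehyde.

As drawn, C9-C5 forms, B7-O3 forms and C6-B7 breaks. C4-C6 rises to a double bond, while C9-C4 and O3-C5 each drop to a single bond. The reacting atoms form a ring of six atoms at the transition state, a chair.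

From the structures alone the forecaster reasoned that O3 would hand its lone pair to B7. It expected that contact to come cheaply and to organise the whole ring. The forecaster thought that tetracoordinate boron should loosen C6-B7 and make C5 more electrophilic. It pictured the double bond shifting as C9 bonded to C5, with cleavage of C6-B7 as the final event. C9-C5 should therefore change before C6-B7. The forecaster reasoned that the two fluorines would make the aldehyde carbon a better electrophile, and that the two oxygens on B7 would dampen its acidity. The forecaster judged the barrier above the complex from these two effects. The transition state should lie central between complex and product, and the path should run in one stage with no intermediate.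

Now to the calculation. Energies are given in electronic energy at B3LYP-D3(BJ)/def2-SVP in the gas phase, unless something else is named, and a barrier is counted from the complex of the two partners. By bond order is meant the Wiberg bond order in the IAO basis.

The atoms to watch are C9, C5, O3 and B7, and at 1% of the stretch of the path in which the bonds change the electronic energy at B3LYP-D3(BJ)/def2-SVP in the gas phase is 2.9 kcal/mol above the complex of the two partners, with C9-C5 at 2.97 Å (bond order 0.03), B7-O3 at 2.19 Å (0.16), C6-B7 at 1.59 Å (0.93).

Where does the transition state lie? The transition state comes at 48% of the stretch of the path in which the bonds change. The blind forecast that the transition state would be central does not hold: the three forming and breaking bonds have made 36% of their change in bond order at the transition state, on average: by that measure (under 40% early, over 60% late) it is early; where it lies on the way, in per cent of the stretch, is another measure.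

How does each forming bond stand at that point? At the transition state, B7-O3 is further along than C9-C5, and at the transition state, B7-O3 is further along than C6-B7.

How high is the transition state? The calculation gives a barrier in electronic energy above the complex of the two partners at ωB97M-V/def2-TZVP//B3LYP-D3(BJ)/def2-SVP in the gas phase that comes to 12.0 kcal/mol. The path itself carries a barrier in electronic energy above the complex of the two partners at B3LYP-D3(BJ)/def2-SVP in the gas phase that comes to 9.0 kcal/mol. The blind forecast of 13.0 kcal/mol for the barrier in electronic energy above the complex of the two partners at B3LYP-D3(BJ)/def2-SVP in the gas phase was 4.0 kcal/mol too high.

Do the bonds change together or one after the other? Along the path B7-O3 changes before C6-B7. As to the sequence, the blind forecast that C9-C5 would change before C6-B7 along the path has the numbers leaning in its favour: the bond orders past the transition state, given below, put C9-C5 ahead, though it does not lead by enough on every measure for a firm call. On the course of the path, the forecast that the path would run in one stage holds: along the path the bonds change in one stage.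

Then the bond to watch is C6-B7, and at 76% of the stretch of the path in which the bonds change the electronic energy at B3LYP-D3(BJ)/def2-SVP in the gas phase is 7.7 kcal/mol below the complex of the two partners, with C9-C5 at 1.69 Å (bond order 0.86), B7-O3 at 1.42 Å (0.95), C6-B7 at 1.98 Å (0.33).

The point at 76% of that stretch is not the path's end: its energy stands 27.5 kcal/mol above the minimum at the product end of the path. The step has a -35.2 kcal/mol reaction energy in electronic energy between the minima at the two ends of the path at B3LYP-D3(BJ)/def2-SVP in the gas phase.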